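The drawn step is `[Au+:1]<-1(<-[P:2](C2CCCCC2)(c2c(cccc2)-c2c(OC)cccc2OC)C2CCCCC2)<-[C:7](c2c(c(c(C(=O)NCc3occc3)cc2)[OH:3])[NH2:6])#[C:5]1C>>[Au:1](<-[P:2](C1CCCCC1)(c1c(cccc1)-c1c(OC)cccc1OC)C1CCCCC1)[C:7]1=[C:5]([NH2+:6]c2c1ccc(C(=O)NCc1ccco1)c2[OH:3])C`. A neural network potential named OrbMol v2 produced structures and energies. At one end of the start lies a furan ring, from which a methylene group leads to the amide nitrogen, and the amide carbonyl carbon sits on a benzene ring. The ring carbon next to it carries the hydroxy group of O3, the following ring carbon carries the amine N6 with H6, and the carbon after that carries the alkyne carbon C7. C7 is triple-bonded to C5, which bears a methyl group, and both alkyne carbons hold Au1 side-on. In the starting complex Au1 bears a dimethoxybiphenylyl dicyclohexylphosphine, held through P2. The whole is a singly charged cation, computed without a counterion. The step is the attack of an ortho heteroatom on an aryl alkyne bound to gold. In the end structure, the benzene ring shares an edge with a new ring through N6, C5 and C7, the methyl group stays on C5, and N6 keeps H6. In the drawing C5-N6 forms while Au1-C5 breaks.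

The drawing leaves several questions open. How far apart do C5 and N6 stand at the saddle point? How early does Au1 leave C5, and how does it settle on C7? Does the angle at C7 open, and does the line through P2, Au1 and C7 hold? What becomes of the contact between H6 and O3?

At the transition state C5-N6 is 2.28 Å, after the step 1.52 Å. Au1-C5 runs from 2.29 Å before the step to 2.73 Å at the transition state and to 3.06 Å after the step. Au1-C7 passes from 2.31 Å through 2.11 Å in the transition state to 2.06 Å. C7-C5 goes from 1.22 Å before the step to 1.26 Å in the transition state and to 1.34 Å after the step. Before the step the angle Au1-C7-C5 is 74°, at the transition state 106°, after the step 127°. At the transition state the angle P2-Au1-C7 is 175°, after the step 179°. Au1-P2 moves from 2.31 Å before the step to 2.30 Å in the transition structure and to 2.32 Å after the step. Before the step the distance H6···O3 is 2.2 Å, at the transition state 2.5 Å, after the step 2.9 Å.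

How tall is the barrier, and where does the end lie against the start? OrbMol v2 approximates ωB97M-V/def2-TZVPD; a small network trained at that level on similar steps corrected the electronic energies. The electronic energies hold no zero-point energy. Barriers are counted from the starting minimum, in gas-phase electronic energy, where nothing else is named. The step passes over a barrier of 15.0 kcal/mol in electronic energy. A single initial conformer underlies the barrier. The end faces an activation barrier of 20.0 kcal/mol in electronic energy for the way back. The end lies 5.0 kcal/mol below the start in electronic energy. Thermal terms stem from the potential without the correction. The step carries a barrier of 15.2 kcal/mol in free energy (298 K, one atmosphere, low modes treated after Grimme), and in free energy at 298 K the end lies at -1.5 kcal/mol against the start.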